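At the reactant end of the path stand `FC(F)[C:8]#[N+:2][S-:3]` and `C[N:9]=[CH2:1]`. In the nitrile sulfide, C8 carries the difluoromethyl group and is drawn with a triple bond to N2, which bears the positive formal charge; N2 is bonded in turn to S3, which bears the negative one. In the imine, N9 carries a methyl group and is doubly bonded to C1, a methylene end. On the other side of the arrow stands `C[N:9]1[S:3][N:2]=[C:8](C(F)F)[CH2:1]1`. Its ring has five members. In that ring, S3 is bonded to N2 and N9, and C1 to C8 and N9; the difluoromethyl group stays on C8, and the methyl group stays on N9.

The step drawn here, read from left to right, is a 1,3-dipolar cycloaddition of a nitrile sulfide to an imine. This way round is one of two ways in which these two partners could add; calculation alone does not settle which way such partners take in an experiment.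

Two bonds form, C8-C1 and S3-N9. Each joins an atom of one partner to an atom of the other: C8 and S3 come from the nitrile sulfide, C1 and N9 from the imine. C1-N9 drops to a single bond. C8-N2 is drawn triple on the reactant side and double on the product side.

Unless the sentence names something else, read every energy as electronic energy at B3LYP-D3(BJ)/def2-SVP in the gas phase and every barrier as measured from the complex of the two partners. The bond orders are of Wiberg's kind, in the IAO basis.

How high is the summit between these two ends? The calculation gives a barrier of 11.0 kcal/mol at B3LYP-D3(BJ)/def2-SVP in the gas phase, in electronic energy, above the complex of the two partners. Beside that value stands a barrier of 14.4 kcal/mol at ωB97M-V/def2-TZVP//B3LYP-D3(BJ)/def2-SVP in the gas phase, in electronic energy, above the complex of the two partners. Where does the transition state lie? The transition state comes at 33% of the stretch of the path in which the bonds change. And how far have the two forming bonds come at that point, in terms of bond order? At the transition state the two forming bonds stand, on average, at 30% of their change in bond order; under 40% counts as early and over 60% as late, so it is early; the per cent of the stretch measures something else, the place on the way. The path has a single stage.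

Past the transition state, the atoms to watch are C8 and C1, and S3 and N9, the pairs that the new bonds join. At 50% of the stretch of the path in which the bonds change, the electronic energy at B3LYP-D3(BJ)/def2-SVP in the gas phase is 5.0 kcal/mol above the complex of the two partners, with C8-C1 at 1.81 Å (bond order 0.69), S3-N9 at 2.61 Å (0.49). Both ends of the path draw C1 bonded to N9 and C8 bonded to N2. Next on the path, at 99% of that stretch the energy is -25.3 kcal/mol, with C8-C1 at 1.52 Å (bond order 0.97), S3-N9 at 2.00 Å (0.85).

The path goes on beyond the point at 99% of that stretch: the energy there is still 8.3 kcal/mol above the minimum at the product end of the path. For the step as drawn, the calculation finds a reaction energy of -33.6 kcal/mol at B3LYP-D3(BJ)/def2-SVP in the gas phase, in electronic energy, between the minima at the two ends of the path. With the geometries unchanged, a better level, ωB97M-V/def2-TZVP, gives this step a reaction energy of -45.9 kcal/mol.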